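`Br[c:4]1o[cH:8][cH:5][cH:7]1.O=C[C:1](Cl)=[CH2:3]`

You asked: when the group on C4 of this ring is swapped, what happens to the barrier of the cycloaddition, and what else changes from member to member?

Let us start with the drawings, before any number. Take the bromo member, `Br[c:4]1o[cH:8][cH:5][cH:7]1.O=C[C:1](Cl)=[CH2:3]>>O=C[C@@:1]1(Cl)[C@@H:8]2O[C@@:4](Br)([CH:7]=[CH:5]2)[CH2:3]1`. Its ring, `Br[c:4]1[cH:7][cH:5][cH:8]o1`, holds one oxygen and four carbons, and the two carbons joined to that oxygen are C4 and C8. C4 carries the bromine, and C8 carries a hydrogen. The other partner, `[CH2:3]=[C:1](Cl)C=O`, appears in all four members: C1 carries a chlorine and the aldehyde group, and C3 is the methylene end.

Two bonds form in every member, C4-C3 and C8-C1. As drawn, C3-C1 drops to a single bond, C4-C7 and C5-C8 drop to single bonds, and C7-C5 rises to a double bond. The reacting atoms C4, C7, C5, C8, C1 and C3 form a ring of six atoms at the transition state. The ring oxygen stays bonded to C4 and C8 and ends up as a bridge in the product, `O=C[C@]1(Cl)C[C@]2(Br)C=C[C@H]1O2`.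

What differs is one group, and it sits directly on a reacting atom: C4, the carbon that meets the methylene end. Its neighbours in the ring are the oxygen and C7. The ring `Cl[c:4]1[cH:7][cH:5][cH:8]o1` has a chlorine there, `CC[c:4]1[cH:7][cH:5][cH:8]o1` has an ethyl group joined through carbon, and `CO[c:4]1[cH:7][cH:5][cH:8]o1` has a methoxy group joined through oxygen. The members fall into three kinds by the atom bound to C4: a halogen in the bromo and chloro members, a carbon in the ethyl member, an oxygen in the methoxy member.

Here is what a forecaster reasoned from the structures alone. The forecaster reasoned that the ring would be the electron-rich partner and the aldehyde-bearing alkene the poor one. It reasoned that any group pushing density into the ring should lower the barrier. The forecaster expected that the methoxy group would be the strongest donor through its oxygen lone pair, and it expected that this member would have the lowest barrier. The forecaster judged that the ethyl group would be a mild donor, and it expected that the ethyl member would come second. The two halogens should withdraw density from the ring and should raise the barrier above the alkyl case. The forecaster reasoned that the less electronegative and more polarizable bromine would place the bromo member below the chloro member. That should leave the chloro member with the highest barrier of the four.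

One convention covers every energy from here on: unless something else is named, an energy here is an electronic energy at ωB97M-V/def2-TZVP on geometries from B3LYP-D3(BJ)/def2-SVP in the gas phase, and a barrier is counted from the separated molecules.

The blind forecast that the barriers would rise in the order the methoxy member, the ethyl member, the bromo member and the chloro member holds as far as the calculation tells them apart: in rising order of the barrier in electronic energy above the separated molecules at ωB97M-V/def2-TZVP//B3LYP-D3(BJ)/def2-SVP in the gas phase: the ethyl member, 16.1 kcal/mol, and the methoxy member, 16.1 kcal/mol, about the same; the bromo member, 17.3 kcal/mol, and the chloro member, 17.3 kcal/mol, about the same.

Across the series that leaves a range of 1.2 kcal/mol between the lowest and the highest value of the barrier in electronic energy above the separated molecules at ωB97M-V/def2-TZVP//B3LYP-D3(BJ)/def2-SVP in the gas phase in the series.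

Which other quantity changes from member to member? Take them one at a time, and start with the reaction energy.

In rising order of the reaction energy in electronic energy between the separate, relaxed molecules of the two sides at ωB97M-V/def2-TZVP//B3LYP-D3(BJ)/def2-SVP in the gas phase: the methoxy member, -16.7 kcal/mol, and the chloro member, -15.8 kcal/mol, and the bromo member, -15.7 kcal/mol, about the same; the ethyl member, -14.1 kcal/mol.

Now move to the transition state. What does the C4-C3 distance look like, at the carbon that bears the group?

In rising order of the length of C4-C3 at the transition state: the ethyl member, 1.85 Å; the bromo member, 1.89 Å, and the chloro member, 1.89 Å, about the same; the methoxy member, 1.93 Å.

Does that distance go with the barrier?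

Among the four members, in two of the four pairs that differ in both, the lower barrier in electronic energy above the separated molecules at ωB97M-V/def2-TZVP//B3LYP-D3(BJ)/def2-SVP in the gas phase goes with the shorter C4-C3 distance at the transition state, in the other two with the longer: the two do not go one way together.

The partner bond to ask about is C8-C1, at the carbon that carries a hydrogen. The optimised structures have C8-C1 at 2.58 Å at the transition state of the ethyl member and C8-C1 at 2.57 Å at the transition state of the bromo member. Beside them stand C8-C1 at 2.54 Å at the transition state of the chloro member and C8-C1 at 2.39 Å at the transition state of the methoxy member.

Does this distance go with the barrier?

Among the four members, in two of the three pairs that differ in both, the lower barrier in electronic energy above the separated molecules at ωB97M-V/def2-TZVP//B3LYP-D3(BJ)/def2-SVP in the gas phase goes with the shorter C8-C1 distance at the transition state, in the other one with the longer: the two do not go one way together; in one further pair the barrier differs though that distance does not.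

Bond orders come next: bond orders are Wiberg bond orders in the IAO basis, at B3LYP-D3(BJ)/def2-SVP. How evenly do the two new bonds change at the saddle point?

In rising order of the synchronicity at the transition state: the ethyl member, 0.52, and the bromo member, 0.55, and the chloro member, 0.57, about the same; the methoxy member, 0.68.

As for the place of the saddle point on the path, the transition state is central in all four members. The two forming bonds have made 42% of their change in bond order on average at the transition state of the ethyl member, and the two forming bonds have made 42% of their change in bond order on average at the transition state of the methoxy member. The two forming bonds have made 41% of their change in bond order on average at the transition state of the bromo member, and the two forming bonds have made 41% of their change in bond order on average at the transition state of the chloro member.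

Now compare the two new bonds within each member. At the transition state of the ethyl member, C4-C3 is further along than C8-C1, and C4-C3 is further along than C8-C1 at the transition state of the methoxy member. At the transition state of the bromo member, C8-C1 is less advanced than C4-C3, and at the transition state of the chloro member, C8-C1 is less advanced than C4-C3.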